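The bonds to be made in `C[C:1]([CH:5]=[CH2:4])=[CH2:8].FC[CH:3]=[O:9]>>C[C:1]1=[CH:5][CH2:4][C@H:3](CF)[O:9][CH2:8]1` are C4-C3 and C8-O9. C1-C8 and C4-C5 each drop to a single bond, C3-O9 drops to a single bond, and C5-C1 rises to a double bond. The product `C[C:1]1=[CH:5][CH2:4][C@H:3](CF)[O:9][CH2:8]1` is a six-membered ring holding one oxygen atom, with the methyl group on C1 and the fluoromethyl group on C3. The step drawn here, read from left to right, is a hetero-Diels-Alder reaction of a diene with a heterodienophile. The saddle point of this step and the minima on both sides were optimised at B3LYP-D3(BJ)/def2-SVP, and at the saddle point the reacting atoms form a ring of six atoms with an exo shape. Every other level named below is a single point on those optimised structures. How high is the barrier at the level of the optimisation? What reaction energy belongs to the step there? How far does each single point shift the barrier, and in which direction? Unless something else is named, an energy here is an electronic energy at B3LYP-D3(BJ)/def2-SVP in the gas phase and a barrier is counted from the separated molecules. The calculation places the step at a barrier of 19.0 kcal/mol at B3LYP-D3(BJ)/def2-SVP in the gas phase, in electronic energy, above the separated molecules. The two sides of the reaction are separated by a reaction energy of -31.0 kcal/mol at B3LYP-D3(BJ)/def2-SVP in the gas phase, in electronic energy, between the separate, relaxed molecules of the two sides.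

What happens when only the basis set differs? The next pair of levels shares its density functional and answers that question for this saddle point. The pair opens with a barrier of 17.3 kcal/mol at PBE0-D3(BJ)/def2-SVP//B3LYP-D3(BJ)/def2-SVP in the gas phase, in electronic energy, above the separated molecules. For the same step there is a reaction energy of -39.6 kcal/mol at PBE0-D3(BJ)/def2-SVP//B3LYP-D3(BJ)/def2-SVP in the gas phase, in electronic energy, between the separate, relaxed molecules of the two sides. Measured against the level of the optimisation, going from B3LYP-D3(BJ)/def2-SVP to PBE0-D3(BJ)/def2-SVP//B3LYP-D3(BJ)/def2-SVP, in electronic energy in the gas phase, lowers the barrier, counted from the separated molecules, by 1.7 kcal/mol. The second member of the pair delivers a barrier of 20.3 kcal/mol at PBE0-D3(BJ)/def2-TZVP//B3LYP-D3(BJ)/def2-SVP in the gas phase, in electronic energy, above the separated molecules. Beside it stands a reaction energy of -33.7 kcal/mol at PBE0-D3(BJ)/def2-TZVP//B3LYP-D3(BJ)/def2-SVP in the gas phase, in electronic energy, between the separate, relaxed molecules of the two sides. For this member, going from B3LYP-D3(BJ)/def2-SVP to PBE0-D3(BJ)/def2-TZVP//B3LYP-D3(BJ)/def2-SVP, in electronic energy in the gas phase, raises the barrier, counted from the separated molecules, by 1.3 kcal/mol.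

Two further levels differ from each other in density functional and in basis set at once. One of them yields a barrier of 23.0 kcal/mol at ωB97X-D/def2-SVP//B3LYP-D3(BJ)/def2-SVP in the gas phase, in electronic energy, above the separated molecules. Its figure for the whole step is a reaction energy of -36.2 kcal/mol at ωB97X-D/def2-SVP//B3LYP-D3(BJ)/def2-SVP in the gas phase, in electronic energy, between the separate, relaxed molecules of the two sides. Going from B3LYP-D3(BJ)/def2-SVP to ωB97X-D/def2-SVP//B3LYP-D3(BJ)/def2-SVP, in electronic energy in the gas phase, raises the barrier, counted from the separated molecules, by 4.0 kcal/mol. The other gives a barrier of 25.4 kcal/mol at ωB97M-V/def2-TZVP//B3LYP-D3(BJ)/def2-SVP in the gas phase, in electronic energy, above the separated molecules. The step then comes with a reaction energy of -30.4 kcal/mol at ωB97M-V/def2-TZVP//B3LYP-D3(BJ)/def2-SVP in the gas phase, in electronic energy, between the separate, relaxed molecules of the two sides. Going from B3LYP-D3(BJ)/def2-SVP to ωB97M-V/def2-TZVP//B3LYP-D3(BJ)/def2-SVP, in electronic energy in the gas phase, raises the barrier, counted from the separated molecules, by 6.4 kcal/mol.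

One level remains in the series. On the same structures it provides a barrier of 24.0 kcal/mol at M06-2X/6-311+G(d,p)//B3LYP-D3(BJ)/def2-SVP in the gas phase, in electronic energy, above the separated molecules. Its value for the step is a reaction energy of -32.0 kcal/mol at M06-2X/6-311+G(d,p)//B3LYP-D3(BJ)/def2-SVP in the gas phase, in electronic energy, between the separate, relaxed molecules of the two sides. Going from B3LYP-D3(BJ)/def2-SVP to M06-2X/6-311+G(d,p)//B3LYP-D3(BJ)/def2-SVP, in electronic energy in the gas phase, raises the barrier, counted from the separated molecules, by 5.0 kcal/mol.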